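`Fc1c(F)c(F)c([C:2]#[N+:3][S-:4])c(F)c1F.C[C:8]#[C:1]CO`

Exam question: what does this step do to its atoms, and how does it stand among the steps of its class?

A pentafluorophenyl ring sits on C2 of `Fc1c(F)c(F)c([C:2]#[N+:3][S-:4])c(F)c1F`, and the ring carbon bonded to C2 has two fluorine-bearing carbons as neighbours. C2 is joined to N3 by a triple bond and N3 is joined to S4; N3 carries a formal positive charge and S4 a formal negative charge. In the partner `C[C:8]#[C:1]CO`, a methyl group sits on C8 and a hydroxymethyl group on C1, and a triple bond joins C8 and C1. Neither C8 nor C1 carries a hydrogen. The right-hand side holds one molecule, `C[c:8]1[c:2](-c2c(F)c(F)c(F)c(F)c2F)[n:3][s:4][c:1]1CO`. As drawn, from left to right, this step is a 1,3-dipolar cycloaddition of a nitrile sulfide to an alkyne.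

Two bonds are new on the product side. C2-C8 forms, joining the carbon that holds the pentafluorophenyl ring to the carbon that holds the methyl group. S4-C1 forms, joining the sulfur to the carbon that holds the hydroxymethyl group. As drawn, no bond between labelled atoms breaks: C2-N3 and C8-C1, each a triple bond on the left, are ring bonds on the right. The product ring has five members, in the sequence C8, C2, N3, S4, C1, with C1 bonded to C8. In this ring, N3 and S4 carry no substituent. The product is drawn with no formal charge on any atom.

All energies are electronic energies in the gas phase; by reaction energy is meant the difference between the separate, relaxed molecules of the two sides; the geometries come from B3LYP-D3(BJ)/def2-SVP and stay the same at both levels. For this step the calculation gives a reaction energy of -79.9 kcal/mol at B3LYP-D3(BJ)/def2-SVP and of -76.6 kcal/mol at B3LYP-D3(BJ)/def2-TZVP: the reaction energy shifts by +3.3 kcal/mol. Within the class, over 396 counted steps, the median shift is +3.0 kcal/mol, with eight of ten between +1.8 kcal/mol and +4.3 kcal/mol; among those counted, this step lies inside that span. For a further step in this class, add 3.0 kcal/mol to the value at B3LYP-D3(BJ)/def2-SVP, and the result estimates its reaction energy at B3LYP-D3(BJ)/def2-TZVP; the margin is 1.3 kcal/mol, that span's farthest reach from its median; it is the shift's spread that the margin measures: how near either level comes to the true value is another matter. Worked on this step, -79.9 kcal/mol plus 3.0 kcal/mol makes -76.9 kcal/mol; at B3LYP-D3(BJ)/def2-TZVP the calculation gives -76.6 kcal/mol; 0.3 kcal/mol apart, inside the margin. This step's reaction energy is better taken from ωB97M-V/def2-TZVP, which on the same geometries gives -88.2 kcal/mol.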